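Which bonds are made and which are lost when the boronic ester and acetaldehyde below combine, and between which labelled atoms? In `CO[B:9](OC)[CH2:1][C:2]#[C:7]c1ncco1`, boron B9 bears two methoxy groups and the methylene carbon C1, and C1 stands next to the alkyne carbon C2, whose triple-bond partner C7 bears an oxazole ring through the ring carbon between its nitrogen and oxygen. In `C[CH:3]=[O:6]`, the carbonyl carbon C3 bears a methyl group and a hydrogen, and O6 is its carbonyl oxygen. The reaction as drawn is `CO[B:9](OC)[CH2:1][C:2]#[C:7]c1ncco1.C[CH:3]=[O:6]>>CO[B:9](OC)[O:6][C@H:3](C)[C:7](c1ncco1)=[C:2]=[CH2:1]`. As drawn, from left to right, this step is a propargylboration of an aldehyde, in which the far end of the triple bond takes the carbonyl carbon over a ring of six.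

The left side holds two molecules, the boronic ester and the aldehyde; the right side holds one, `CO[B:9](OC)[O:6][C@H:3](C)[C:7](c1ncco1)=[C:2]=[CH2:1]`, an allene and a borate ester in the same molecule. Two bonds form and one breaks. C7-C3 is a new bond, joining the alkyne end that bears the oxazole ring to the carbonyl carbon. B9-O6 is a new bond, joining boron to the carbonyl oxygen. C1-B9 breaks, and C1 becomes a terminal methylene end. C2-C1 rises to a double bond. C7-C2, a triple bond on the left, drops to a double bond on the right. C1, C2 and C7 are the three carbons of the allene. O6-C3 drops to a single bond. On the right, boron bears three oxygens, and C3 is a stereocentre, drawn with one configuration.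

A single level serves throughout, B3LYP-D3(BJ)/def2-SVP in the gas phase, for geometries and harmonic frequencies too; for both reaction energies the reactant side's energy is taken off the product side's: a difference between the separate, relaxed molecules of the two sides; throughout this class two molecules become one. The electronic reaction energy of this step, -47.8 kcal/mol, becomes -44.5 kcal/mol with zero-point energy: the correction amounts to +3.3 kcal/mol. Joining two molecules into one turns part of their free motion into vibrations; each vibration holds zero-point energy even at absolute zero, and the product side carries more of that energy. Leaving the class aside and counting all 22,029 computed steps in which two molecules become one, none larger than 28 non-hydrogen atoms, the median of the corrections is +4.5 kcal/mol and four in five fall between +3.4 kcal/mol and +5.6 kcal/mol; a step of an unknown class can go by this: add 4.5 kcal/mol to its electronic reaction energy, give or take 1.1 kcal/mol. That margin comes from the classes counted, most of them cycloadditions, and holds less often outside them. Within the class, over 34 counted steps, the correction has its median at +3.6 kcal/mol; +3.1 kcal/mol to +4.2 kcal/mol holds four of five; this step lies inside that range. The finer rule puts the reaction energy with zero-point energy of a further step of the class at its electronic reaction energy plus 3.6 kcal/mol, margin 0.6 kcal/mol (how far that range reaches from its median); neither margin says how accurate a reaction energy is at this level: each measures the spread of the correction. Worked on this step, the rule by the count of molecules gives -43.3 kcal/mol; computed: -44.5 kcal/mol; 1.2 kcal/mol apart, outside the count's margin of 1.1 kcal/mol. The class's rule, worked likewise: -47.8 kcal/mol plus 3.6 kcal/mol gives -44.2 kcal/mol, 0.3 kcal/mol from the computed -44.5 kcal/mol, inside the class's margin of 0.6 kcal/mol; the nearer estimate is the class's.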